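The 3-fluorophenyl member: `Fc1cccc([C:7]2=[C:1](C(F)(F)F)[C@@H:6]3CC[C@H:2]2[C:4]3=[O:5])c1>>[O+:5]#[C-:4].Fc1cccc([C:7]2=[CH:2]CC[CH:6]=[C:1]2C(F)(F)F)c1`

The phenoxy member: `FC(F)(F)[C:1]1=[C:7](Oc2ccccc2)[C@@H:2]2CC[C@H:6]1[C:4]2=[O:5]>>[O+:5]#[C-:4].FC(F)(F)[C:1]1=[CH:6]CC[CH:2]=[C:7]1Oc1ccccc1`

As drawn, from left to right, either reaction is a cheletropic loss of carbon monoxide from a cyclic ketone to a diene.

One group separates the two: on C7 the 3-fluorophenyl member has an aryl ring attached through a ring carbon, with fluorine meta to that carbon, and the phenoxy member has a phenoxy group attached through its oxygen. The rest of the drawing is shared. Each reactant is a bridged bicyclic ketone built on a six-membered carbocycle. Within that ring, C7 and C1 are joined by a double bond, and C1 carries a trifluoromethyl group. C7 is also bonded to C2, and C1 to C6. C2 and C6 are the bridgehead carbons, each with one hydrogen. Two methylene groups link them on one side, and the carbonyl carbon C4, double-bonded to O5, spans them as a one-carbon bridge.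

In both reactions two bonds break, C2-C4 and C6-C4, and no bond forms between atoms that were apart. C2-C7 rises to a double bond, C1-C6 rises to a double bond, C4-O5 rises to a triple bond, and C7-C1 drops to a single bond. C4 and O5 leave as carbon monoxide. C7 keeps its three neighbours and stands next to C2, an atom that gives up its bond to C4. The other product is a six-membered ring diene that still carries both substituents and both methylene groups.

One set of geometries, from B3LYP-D3(BJ)/def2-SVP, serves both kinds of energy, and the harmonic frequencies come from there too; all barriers here come from one level, B3LYP-D3(BJ)/def2-SVP, in the gas phase; gaps of 1.0 kcal/mol or less are left uncalled; the zero of both barriers is the reactant at its lowest located minimum; 298.15 K and 1 atm, ideal gas, are the conditions of the free energies.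

In electronic energy the barrier is 35.4 kcal/mol for the 3-fluorophenyl member and 34.0 kcal/mol for the phenoxy member: the two lie 1.4 kcal/mol apart, and the phenoxy member has the lower barrier.

The barriers in free energy are 32.0 kcal/mol for the 3-fluorophenyl member and 30.5 kcal/mol for the phenoxy member: the phenoxy member has the lower barrier, by 1.5 kcal/mol.

The change from electronic energy to free energy moves the 3-fluorophenyl member's barrier by -3.4 kcal/mol and the phenoxy member's by -3.5 kcal/mol; the phenoxy member's barrier less the 3-fluorophenyl member's makes a gap of -1.4 kcal/mol before the change and of -1.5 kcal/mol after, a move of 0.1 kcal/mol.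

Among 320 counted pairs that 264 reactions of the class form, barriers move by 3.0 kcal/mol in the median, gaps by 0.3 kcal/mol, each taken without its sign; in eight of ten pairs the gap moves by 0.8 kcal/mol at most; counted over the 131 pairs whose gap is called in electronic energy: the same order in free energy in 111, the other order in none, too close to call in 20; this pair is one of those counted.

When a further pair of the class is taken up, carry the gap over from electronic energy to free energy unchanged and allow 0.8 kcal/mol, which covers eight cases of ten; against a gap's 0.3 kcal/mol, a barrier's own median move is 3.0 kcal/mol: twice as much or more; none of these numbers says how accurate the harmonic treatment is.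

This pair's own move of the gap, 0.1 kcal/mol, lies within the 0.8 kcal/mol that covers eight cases of ten; the order of the two holds, with the phenoxy member the lower in electronic energy as in free energy.

How often such an estimate holds was counted on some computed cases of the class; for further cases it may hold less often.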